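The question: for the step `[CH:3]#[N+:8][CH2-:9].Fc1ccc([C:5]#[CH:4])cc1>>Fc1ccc([C:5]2=[CH:4][CH:3]=[N:8][CH2:9]2)cc1`, how high is the barrier, and how far does that number differ from one level of theory to another on a single set of optimised structures?

Two bonds have to be made, C3-C4 and C9-C5, and the drawing shows no bond that breaks outright. In the ylide, N8 stands between C3 and C9, with a formal plus charge on N8 and a formal minus charge on C9. In the alkyne, C4 is the terminal carbon and C5 carries the fluorophenyl group. C3 bonds to C4 and the methylene carbon C9 bonds to C5, and the triple bonds C4-C5 and C3-N8 each drop to a double bond. The product ring has five members, C5, C4, C3, N8 and C9, and the drawn formal charges are gone. The step drawn here, read from left to right, is a 1,3-dipolar cycloaddition of a nitrile ylide to an alkyne.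

The saddle point and the minima on both sides were optimised at B3LYP-D3(BJ)/def2-SVP. Every other level here is a single point on those structures. How high is the barrier to making the two new bonds, and what energy separates the two sides of the step? Unless something else is named, barriers are counted from the separated molecules and given in electronic energy, in the gas phase, at B3LYP-D3(BJ)/def2-SVP. For this step the calculation arrives at a 6.4 kcal/mol barrier at B3LYP-D3(BJ)/def2-SVP in the gas phase, in electronic energy, above the separated molecules. The full step comes with a -93.4 kcal/mol reaction energy at B3LYP-D3(BJ)/def2-SVP in the gas phase, in electronic energy, between the separate, relaxed molecules of the two sides.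

The next level, B3LYP-D3(BJ)/6-31G(d), shares its functional with the level of the geometries and has another basis set. What does the step look like there? The saddle point now stands at a 5.0 kcal/mol barrier at B3LYP-D3(BJ)/6-31G(d)//B3LYP-D3(BJ)/def2-SVP in the gas phase, in electronic energy, above the separated molecules. The full step carries a -97.3 kcal/mol reaction energy at B3LYP-D3(BJ)/6-31G(d)//B3LYP-D3(BJ)/def2-SVP in the gas phase, in electronic energy, between the separate, relaxed molecules of the two sides. In electronic energy in the gas phase, the change from B3LYP-D3(BJ)/def2-SVP to B3LYP-D3(BJ)/6-31G(d)//B3LYP-D3(BJ)/def2-SVP lowers the barrier, counted from the separated molecules, by 1.4 kcal/mol.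

The remaining level, ωB97X-D/def2-SVP, shares its basis set with the level of the geometries and has another functional. What does the same saddle point come to here? On those geometries the calculation yields an 8.6 kcal/mol barrier at ωB97X-D/def2-SVP//B3LYP-D3(BJ)/def2-SVP in the gas phase, in electronic energy, above the separated molecules. For the full step it yields a -100.7 kcal/mol reaction energy at ωB97X-D/def2-SVP//B3LYP-D3(BJ)/def2-SVP in the gas phase, in electronic energy, between the separate, relaxed molecules of the two sides. In electronic energy in the gas phase, the change from B3LYP-D3(BJ)/def2-SVP to ωB97X-D/def2-SVP//B3LYP-D3(BJ)/def2-SVP raises the barrier, counted from the separated molecules, by 2.2 kcal/mol.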